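In `[Cl:8][C:4][Cl:6].CC(C)(C)[C:9]#[CH:1]>>CC(C)(C)[C:9]1=[CH:1][C@@:4]1([Cl:8])[Cl:6]` the bonds to be made are C4-C1 and C4-C9, both at the same carbon atom, and C1-C9, drawn as a triple bond on the left, is drawn as a double bond on the right. As drawn, from left to right, this step is an addition of a singlet carbene to an alkyne (a cyclopropene forms).

One partner is dichlorocarbene, a lone carbon atom, C4, that carries the two chlorine atoms Cl8 and Cl6. As drawn, C4 has these two single bonds and nothing else, and no formal charge stands on it or on any other atom of the reaction. The other partner is tert-butylacetylene, a terminal alkyne whose triple bond joins C1 and C9. C1 is the terminal carbon and bears one hydrogen atom. C9 is the internal carbon and bears the tert-butyl group, attached through a quaternary carbon that carries three methyl groups. The two ends of the triple bond are thus different as drawn: one carries hydrogen, the other a carbon substituent. The tert-butyl group has no labelled atom, and none of its bonds stands among those that change. No bond is broken in the drawn reaction and no atom leaves, as every atom of the two partners appears in the one product. What is new in that product is a three-membered ring of C1, C9 and C4, a cyclopropene, closed by the new bonds C4-C1 and C4-C9, with C1-C9 as its double bond. C4 is now a ring carbon with four single bonds, and it bears both chlorine atoms.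

Counted from the complex of the two partners: electronic energies, gas phase, geometries from B3LYP-D3(BJ)/def2-SVP throughout. The barriers here count from the complex to which the two molecules first bind: at B3LYP-D3(BJ)/def2-SVP it lies 5.2 kcal/mol below them, and from them the barrier would read -2.4 kcal/mol, a negative number. Keep basis-set superposition in mind: with a double-zeta basis, partners that sit close use each other's basis functions, so the complex and the saddle point both come out a few kcal/mol too low relative to the separated molecules. At B3LYP-D3(BJ)/def2-SVP this step's barrier is 2.8 kcal/mol, at ωB97M-V/def2-TZVP 5.7 kcal/mol: a move by +2.9 kcal/mol. That move has a median of +3.5 kcal/mol in its class (111 steps computed alike) and runs from +2.4 kcal/mol to +5.5 kcal/mol in eight of ten: this step lies inside that span. In eight of ten or more of these steps the class's median, added to the barrier at B3LYP-D3(BJ)/def2-SVP, gave the barrier at ωB97M-V/def2-TZVP to within 2.0 kcal/mol: on a next step of the class computed alike allow for that much. For this step the sum is 6.3 kcal/mol and the barrier at ωB97M-V/def2-TZVP 5.7 kcal/mol: 0.6 kcal/mol apart, within the allowance; with nothing added the two barriers lie 2.9 kcal/mol apart; this step is one of the 111 steps counted.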